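The bonds to be made and broken stand in the drawn reaction, `C[CH:5](C)[C@@H:6](C=O)[O:4][CH:3]=[O:8]>>C[C:5](C)=[CH:6]C=O.[O:4]=[CH:3][OH:8]`: H5-O8 forms, while H5-C5 and C6-O4 break. H5 leaves C5, a carbon that carries two methyl groups, and ends on O8, the oxygen doubly bonded to C3. C6 carries O4 and a carbonyl group that takes no part in the change. C5-C6 rises to a double bond, O4-C3 rises to a double bond, and C3-O8 drops to a single bond. Two molecules come out of the one, `CC(C)=CC=O` and `O=CO`.

The step drawn here, read from left to right, is an ester pyrolysis (syn elimination of an acid from a carboxylic or carbonic ester).

What shape does the saddle point take? H5, C5, C6, O4, C3 and O8 are the reacting atoms, and at the saddle point they form a ring of six atoms. The arrangement is s-cis: the non-reacting carbonyl group on C6 has its oxygen on the same side of its bond to C6 as the forming double bond C5-C6.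

At which level was all this found? The saddle point and the minima on both sides were optimised at B3LYP-D3(BJ)/def2-SVP, in gas phase. Every other level here is a single point on those geometries.

What does a change of level do to the barrier of this one saddle point, and by how much? The setting, unless another is named: electronic energy, B3LYP-D3(BJ)/def2-SVP, the gas phase, with a barrier measured from the reactant at its lowest located minimum.

Take the two levels that keep the basis set of the geometries. From B3LYP-D3(BJ)/def2-SVP to PBE0-D3(BJ)/def2-SVP//B3LYP-D3(BJ)/def2-SVP the barrier, counted from the reactant at its lowest located minimum, rises by 2.9 kcal/mol; both barriers are in electronic energy in the gas phase. From B3LYP-D3(BJ)/def2-SVP to ωB97X-D/def2-SVP//B3LYP-D3(BJ)/def2-SVP the barrier, counted from the reactant at its lowest located minimum, rises by 6.2 kcal/mol; both barriers are in electronic energy in the gas phase.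

The next level differs from the one just named in its basis set alone. From B3LYP-D3(BJ)/def2-SVP to ωB97X-D/def2-TZVP//B3LYP-D3(BJ)/def2-SVP the barrier, counted from the reactant at its lowest located minimum, rises by 5.7 kcal/mol; both barriers are in electronic energy in the gas phase.

One level remains. From B3LYP-D3(BJ)/def2-SVP to M06-2X/def2-TZVP//B3LYP-D3(BJ)/def2-SVP the barrier, counted from the reactant at its lowest located minimum, rises by 8.6 kcal/mol; both barriers are in electronic energy in the gas phase.

With the shifts settled, how high are the barriers themselves? The order of levels stays as it was, opening with the level of the geometries. This step has a barrier that comes to 50.0 kcal/mol in electronic energy above the reactant at its lowest located minimum at B3LYP-D3(BJ)/def2-SVP in the gas phase. Next comes a barrier that comes to 52.9 kcal/mol in electronic energy above the reactant at its lowest located minimum at PBE0-D3(BJ)/def2-SVP//B3LYP-D3(BJ)/def2-SVP in the gas phase. The list goes on with a barrier that comes to 56.2 kcal/mol in electronic energy above the reactant at its lowest located minimum at ωB97X-D/def2-SVP//B3LYP-D3(BJ)/def2-SVP in the gas phase. Then stands a barrier that comes to 55.7 kcal/mol in electronic energy above the reactant at its lowest located minimum at ωB97X-D/def2-TZVP//B3LYP-D3(BJ)/def2-SVP in the gas phase. The last entry is a barrier that comes to 58.6 kcal/mol in electronic energy above the reactant at its lowest located minimum at M06-2X/def2-TZVP//B3LYP-D3(BJ)/def2-SVP in the gas phase.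

What of the two ends of the path? Here the same order of levels serves again. The step has a 12.1 kcal/mol reaction energy in electronic energy between the separate, relaxed molecules of the two sides at B3LYP-D3(BJ)/def2-SVP in the gas phase. Next comes a 15.0 kcal/mol reaction energy in electronic energy between the separate, relaxed molecules of the two sides at PBE0-D3(BJ)/def2-SVP//B3LYP-D3(BJ)/def2-SVP in the gas phase. The list goes on with a 14.6 kcal/mol reaction energy in electronic energy between the separate, relaxed molecules of the two sides at ωB97X-D/def2-SVP//B3LYP-D3(BJ)/def2-SVP in the gas phase. Then stands a 10.9 kcal/mol reaction energy in electronic energy between the separate, relaxed molecules of the two sides at ωB97X-D/def2-TZVP//B3LYP-D3(BJ)/def2-SVP in the gas phase. The last entry is a 12.3 kcal/mol reaction energy in electronic energy between the separate, relaxed molecules of the two sides at M06-2X/def2-TZVP//B3LYP-D3(BJ)/def2-SVP in the gas phase.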